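A forecaster sat down with the drawn structures of this step, the bonds that change, and the level and medium of the calculation. It saw no number from that calculation: no energy, no length, no charge. Any chemist handed the same drawing starts from the same place, with the atoms and what hangs on them.

The step on the page is `CC[N-:8]/[N+:4](C)=[N:3]/C.CO[CH:7]=[CH2:9]>>CC[N:8]1[N:4](C)[N:3](C)[C@H:7](OC)[CH2:9]1`. The step drawn here, read from left to right, is a 1,3-dipolar cycloaddition of an azimine to an alkene. Partner A is `CC[N-:8]/[N+:4](C)=[N:3]/C`, which bears N3, N4 and N8, and partner B is `[CH2:9]=[CH:7]OC`, which bears C7 and C9.

Read the drawing atom by atom. N8 bears the ethyl group and the formal negative charge. N4 stands in the middle with a methyl group and the formal positive charge, and N3 bears the other methyl group. On partner B, C7 carries the methoxy group and C9 is the methylene end. Two bonds form, N3-C7 and N8-C9. N3-N4 drops to a single bond, C7-C9 drops to a single bond, and the product holds a ring of five atoms.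

From there the forecaster turned to how willing the partners should be to react. The forecaster reasoned that both partners were electron rich. It reasoned that neither would offer a low-lying acceptor orbital, and it concluded that the pairing was mismatched. The forecaster argued that bringing two molecules together in the gas phase would add a further cost to the barrier.

The same drawing led to a guess at each forming bond. The forecaster reasoned that the negative charge would make N8 the most nucleophilic end of the dipole, a premise that is probably mistaken, since resonance shares that charge about equally between N8 and N3. It expected N8 to engage C9 and expected that bond to be the more advanced one. On the same premise, the forecaster judged that N3 would be the less nucleophilic nitrogen. It expected the oxygen lone pair on C7 to resist close approach, and it expected N3-C7 to be the longer bond at the transition state. The forecaster pictured a transition state midway between reactants and product.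

Now to the calculation. There, the path has a single stage, and the saddle point has a single imaginary frequency of 461i cm-1.

Take the bond between N3 and C7. The path ends with N3-C7 measuring 1.43 Å at the product end of the path, and the optimised saddle point has N3-C7 measuring 2.15 Å at the transition state. The forecast of 2.38 Å for N3-C7 turned out 0.23 Å too long.

The second new bond gets the same treatment. The finished ring has N8-C9 measuring 1.48 Å at the product end of the path, while the saddle point has N8-C9 measuring 2.08 Å at the transition state. The forecast of 2.08 Å for N8-C9 turned out exactly right, which counts as a hit.

The motion across the saddle point involves both bonds: N3-C7 makes up 47% of the stretching of the two forming bonds in the imaginary mode, and N8-C9 makes up 53% of the stretching of the two forming bonds in the imaginary mode.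

To judge how far the bonds have come, a word on the yardstick: charges are IAO charges and bond orders are Wiberg bond orders in the IAO basis, at B3LYP-D3(BJ)/def2-SVP. The new bonds show an N3-C7 bond order of 0.38 at the transition state and an N8-C9 bond order of 0.44. Among the bonds already present, the saddle point has an N3-N4 bond order of 1.24, a C7-C9 bond order of 1.44 and an N8-N4 bond order of 1.27. N3-C7 has made 37% of its change in bond order, and N8-C9 has made 44% of its change in bond order. On average the two forming bonds stand at 40% of their change in bond order. The blind forecast that the transition state would be central holds: this is a central transition state. At that point the two molecules carry a net charge of -0.01 e on partner A at the transition state and a net charge of 0.01 e on partner B at the transition state.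

That leaves the price of the step. The setting, unless another is named: free energy (low modes after Grimme, 1 atm), ωB97M-V/def2-TZVP//B3LYP-D3(BJ)/def2-SVP, the gas phase, with a barrier measured from the separated molecules. The path computed for this step runs through the endo saddle point, though the exo one is lower in energy. The bill can be split into what each molecule pays to reach its saddle-point shape and what the two get back from each other: the 22.1 kcal/mol of electronic energy to distort partner A, the 14.2 kcal/mol of electronic energy to distort partner B and the electronic interaction energy of -18.8 kcal/mol between them add up to the barrier of 17.5 kcal/mol in electronic energy above the separated molecules at B3LYP-D3(BJ)/def2-SVP in the gas phase.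

Solvent comes next. Going from the gas phase to a conductor-like polarizable continuum model of acetonitrile at B3LYP-D3(BJ)/def2-SVP, in electronic energy, raises the barrier, counted from the separated molecules, by 3.3 kcal/mol. Then, going from the gas phase to a conductor-like polarizable continuum model of toluene at B3LYP-D3(BJ)/def2-SVP, in electronic energy, raises the barrier, counted from the separated molecules, by 1.9 kcal/mol.

For the step from end to end, the calculation has a -14.9 kcal/mol reaction energy at ωB97M-V/def2-TZVP//B3LYP-D3(BJ)/def2-SVP in the gas phase, in free energy (low modes after Grimme, 1 atm), between the separate, relaxed molecules of the two sides.

Last comes the climb itself, across five methods: the barrier in free energy (low modes after Grimme, 1 atm) above the separated molecules in the gas phase, always with the saddle point and the minima on both sides as optimised at B3LYP-D3(BJ)/def2-SVP, comes to 32.3 kcal/mol at B3LYP-D3(BJ)/def2-SVP, 32.2 kcal/mol at M06-2X/6-31G(d), 37.7 kcal/mol at M06-2X/def2-TZVP, 36.0 kcal/mol at PBE0-D3(BJ)/def2-TZVP and 37.5 kcal/mol at ωB97M-V/def2-TZVP. The blind forecast of 21.0 kcal/mol for the barrier in free energy (low modes after Grimme, 1 atm) above the separated molecules at ωB97M-V/def2-TZVP//B3LYP-D3(BJ)/def2-SVP in the gas phase turned out 16.5 kcal/mol too low.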